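Which bonds have to be made and broken in `C[C:9]1=[C:1](c2ccoc2)[CH2:5][CH:4]=[CH:10][CH2:7]1>>C[c:9]1[c:1](-c2ccoc2)[cH:5][cH:4][cH:10][cH:7]1.[H][H]`? H5-C5 breaks, C7-H7 breaks and H5-H7 forms. As drawn, from left to right, this step is a loss of dihydrogen from a cyclohexa-1,4-diene to an arene. The six-membered ring carries a methyl group on C9 and a furan ring on C1, and the two departing hydrogens sit on C5 and C7, ring carbons that stand opposite each other.

A sceptic wants more before trusting any figure. How high is the saddle point above the reactant? And which number deserves the name of barrier, when one saddle point can be quoted in several kinds of energy and at several levels? The convention has to be fixed first: energies are given in electronic energy at ωB97M-V/def2-TZVP//B3LYP-D3(BJ)/def2-SVP in the gas phase and a barrier is counted from the reactant at its lowest located minimum, unless something else is named. On that convention the step has a barrier that comes to 49.2 kcal/mol in electronic energy above the reactant at its lowest located minimum at ωB97M-V/def2-TZVP//B3LYP-D3(BJ)/def2-SVP in the gas phase.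

Is that bare figure enough? Once the nuclei vibrate, the step shows a barrier that comes to 44.6 kcal/mol in electronic energy with zero-point energy above the reactant at its lowest located minimum at ωB97M-V/def2-TZVP//B3LYP-D3(BJ)/def2-SVP in the gas phase. What about heat content? With thermal terms included, the step has a barrier that comes to 44.1 kcal/mol in enthalpy above the reactant at its lowest located minimum at ωB97M-V/def2-TZVP//B3LYP-D3(BJ)/def2-SVP in the gas phase. And what happens when the quantity is a free energy? The harmonic treatment yields a barrier that comes to 45.2 kcal/mol in free energy (harmonic, 1 atm) above the reactant at its lowest located minimum at ωB97M-V/def2-TZVP//B3LYP-D3(BJ)/def2-SVP in the gas phase. Does the handling of the low modes matter? Treated after Grimme, they give a barrier that comes to 45.1 kcal/mol in free energy (low modes after Grimme, 1 atm) above the reactant at its lowest located minimum at ωB97M-V/def2-TZVP//B3LYP-D3(BJ)/def2-SVP in the gas phase.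

The standard state of a dissolved species is the reference concentration at which its free energy is quoted. For that reference the step shows a barrier that comes to 45.2 kcal/mol in free energy (harmonic, 1 M) above the reactant at its lowest located minimum at ωB97M-V/def2-TZVP//B3LYP-D3(BJ)/def2-SVP in the gas phase and a barrier that comes to 45.1 kcal/mol in free energy (low modes after Grimme, 1 M) above the reactant at its lowest located minimum at ωB97M-V/def2-TZVP//B3LYP-D3(BJ)/def2-SVP in the gas phase.

Does all this depend on the method? The geometries can stay fixed while the energy is evaluated anew. Level after level on the same structures (the saddle point and the minima on both sides, from B3LYP-D3(BJ)/def2-SVP), the barrier in electronic energy above the reactant at its lowest located minimum in the gas phase reads 45.4 kcal/mol at B3LYP-D3(BJ)/def2-SVP, 50.2 kcal/mol at B3LYP/6-31G(d), 45.5 kcal/mol at PBE0-D3(BJ)/def2-SVP, 50.4 kcal/mol at ωB97X-D/def2-SVP and 49.2 kcal/mol at ωB97M-V/def2-TZVP. How large is each move against the level of the geometry itself? For one comparison, in electronic energy in the gas phase, the change from B3LYP-D3(BJ)/def2-SVP to B3LYP/6-31G(d)//B3LYP-D3(BJ)/def2-SVP raises the barrier, counted from the reactant at its lowest located minimum, by 4.8 kcal/mol. For a second, in electronic energy in the gas phase, the change from B3LYP-D3(BJ)/def2-SVP to PBE0-D3(BJ)/def2-SVP//B3LYP-D3(BJ)/def2-SVP moves the barrier, counted from the reactant at its lowest located minimum, by 0.1 kcal/mol: the two values count as about the same. For a third, in electronic energy in the gas phase, the change from B3LYP-D3(BJ)/def2-SVP to ωB97X-D/def2-SVP//B3LYP-D3(BJ)/def2-SVP raises the barrier, counted from the reactant at its lowest located minimum, by 5.0 kcal/mol.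

Does a surrounding medium move the saddle point relative to the reactant? For toluene, the barrier, counted from the reactant at its lowest located minimum, moves by 0.2 kcal/mol on the way from the gas phase into a conductor-like polarizable continuum model of toluene, at B3LYP-D3(BJ)/def2-SVP, in electronic energy: the two values count as about the same, and the barrier, counted from the reactant at its lowest located minimum, moves by 0.2 kcal/mol on the way from the gas phase into the SMD (solvation model based on density) continuum model of toluene, at B3LYP-D3(BJ)/def2-SVP, in electronic energy: the two values count as about the same. For acetonitrile, the barrier, counted from the reactant at its lowest located minimum, moves by 0.4 kcal/mol on the way from the gas phase into a conductor-like polarizable continuum model of acetonitrile, at B3LYP-D3(BJ)/def2-SVP, in electronic energy: the two values count as about the same, and the barrier, counted from the reactant at its lowest located minimum, moves by 0.1 kcal/mol on the way from the gas phase into the SMD (solvation model based on density) continuum model of acetonitrile, at B3LYP-D3(BJ)/def2-SVP, in electronic energy: the two values count as about the same.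

Where does the step lead? The path has a reaction energy of -2.5 kcal/mol in electronic energy between the minima at the two ends of the path at B3LYP-D3(BJ)/def2-SVP in the gas phase. The step shows a reaction energy of 0.2 kcal/mol in electronic energy between the minima at the two ends of the path at ωB97M-V/def2-TZVP//B3LYP-D3(BJ)/def2-SVP in the gas phase.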